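`C[C:6](=[O:9])[C@@H:1](c1ccncc1)[SiH3:5]>>C/[C:6]([O:9][SiH3:5])=[CH:1]\c1ccncc1`

`CCC[C@@H:1]([SiH3:5])[C:6](C)=[O:9]>>CCC/[CH:1]=[C:6](\C)[O:9][SiH3:5]`

As drawn, from left to right, either reaction is a 1,3-shift of a silyl group from carbon to oxygen.

Both reactions share one ketone core and one set of bond changes. In the 4-pyridyl member and in the propyl member alike, C6 of the reactant carries a methyl group and a double bond to O9. Its neighbour C1 carries a hydrogen and the silyl group, whose silicon is Si5, and C1 is a stereocentre in each reactant. The new bond Si5-O9 forms and Si5-C1 breaks, which moves the silyl group from carbon to oxygen. In the same step C1-C6 rises to a double bond and C6-O9 drops to a single bond. The one group that is changed stands directly on C1, the atom that gives up the silyl group. In the 4-pyridyl member this group is a pyridine ring, joined through the ring carbon opposite the ring nitrogen. In the propyl member it is an unbranched chain of three carbons, joined through its end carbon. Each product is a silyl enol ether: C1 keeps its hydrogen and the changed group and is double-bonded to C6, which keeps the methyl group and carries O9, and O9 bears the silyl group.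

Both kinds of energy rest on the geometries computed at B3LYP-D3(BJ)/def2-SVP, and the harmonic frequencies are computed there too; the zero of both barriers is the reactant at its lowest located minimum; at 1.0 kcal/mol or less a gap counts as too close to call; the level and the medium stay the same throughout: B3LYP-D3(BJ)/def2-SVP, in the gas phase; the zero-point-corrected energy is the electronic energy plus the zero-point energy of the harmonic vibrations.

In electronic energy one finds a barrier of 26.4 kcal/mol for the 4-pyridyl member and of 30.7 kcal/mol for the propyl member; the gap is 4.3 kcal/mol, and the lower barrier is the 4-pyridyl member's.

The barriers in the zero-point-corrected energy are 26.0 kcal/mol for the 4-pyridyl member and 29.9 kcal/mol for the propyl member: the 4-pyridyl member has the lower one, by 3.9 kcal/mol.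

The barriers move by -0.4 kcal/mol for the 4-pyridyl member and by -0.8 kcal/mol for the propyl member between electronic energy and the zero-point-corrected energy: the gap (the propyl member's barrier less the 4-pyridyl member's) goes from +4.3 kcal/mol to +3.9 kcal/mol and so moves by 0.4 kcal/mol.

For the 196 pairs counted in this class, which 185 reactions make up, a single barrier moves by a median of 0.9 kcal/mol, the gap of a pair by a median of 0.2 kcal/mol, signs left aside; eight of ten gaps keep within 0.3 kcal/mol; where the gap is called in electronic energy, in 127 pairs, the order holds in the zero-point-corrected energy in 122, turns in none and is too close to call in 5; the count holds this pair too.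

Turning to a further pair of the class, the estimate of the gap in the zero-point-corrected energy is the gap in electronic energy, to within 0.3 kcal/mol in eight cases of ten; the barriers themselves move at least twice as far: 0.9 kcal/mol in the median against 0.2 kcal/mol; these numbers leave aside how near the harmonic treatment comes to the truth.

Here the gap moves by 0.4 kcal/mol and so lies beyond the 0.3 kcal/mol that eight of ten keep; the 4-pyridyl member has the lower barrier in electronic energy and in the zero-point-corrected energy alike: the order holds.

How often such an estimate holds was counted on some computed cases of the class; for further cases it may hold less often.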